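The reactant side holds one molecule, an isopropenyl ester of carbamic acid: a carbamate group whose single-bonded oxygen sits on the central carbon of a propene unit that also carries a methyl group and a terminal methylene. The labelled reaction is `C=[C:6]([O:7][C:5](N)=[O:4])[CH3:3]>>N[C:5]([OH:4])=[O:7].C=[C:6]=[CH2:3]`. O4-H3 forms, H3-C3 breaks and O7-C6 breaks, and the reacting atoms make a ring of six atoms at the transition state. The products drawn are carbamic acid and allene, and where the path ends, the product molecules lie side by side in one complex.

The Wiberg bond orders (IAO basis, at B3LYP-D3(BJ)/def2-SVP) of the bonds that change, each at the reactant end of the path, at the transition state and at the product end: O4-H3 0.01, 0.68, 0.80; H3-C3 0.93, 0.13, 0.03; O7-C6 0.95, 0.52, 0.00; C3-C6 1.03, 1.51, 1.94; C5-O7 0.99, 1.39, 1.66; C5-O4 1.70, 1.22, 1.05.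

H3-C3 is a bond of the methyl group to one of its hydrogens, and O7-C6 joins the ester oxygen to the central carbon of the propene unit; at the transition state H3-C3, which breaks, has gone through 88% of its change in bond order, the most among the bonds that form or break, and O7-C6, which breaks, through 45%, the least. Over the bonds that form or break (O4-H3, H3-C3 and O7-C6), and not over those that only change their order, the synchronicity at the transition state comes to 0.81; at 1 all of them would have gone through the same share of their change in bond order.

In e, and once more in the order reactant end of the path, transition state, product end, the named atoms bear these IAO charges, at B3LYP-D3(BJ)/def2-SVP: H3 0.16, 0.35, 0.36; C3 -0.41, -0.56, -0.35; C6 0.22, 0.20, 0.04; O7 -0.35, -0.38, -0.53; C5 0.58, 0.61, 0.59; O4 -0.50, -0.45, -0.50.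

C3 is the methyl carbon of the reactant, bonded to C6, and it is drawn as a methylene end of allene in the product; of the three places it is at the transition state that C3 is most negative: by 0.15 e against the reactant end of the path, by 0.21 e against the product end. H3 is the methyl hydrogen that ends on the carbonyl oxygen O4 of the carbamate group, and the calculation finds that on the way to the transition state H3 has become more positive by 0.19 e: the largest such shift among the named atoms. Added up over the changing bonds that end at one atom, the Wiberg orders at the reactant end of the path, at the transition state and at the product end come to: C3 (H3-C3 and C3-C6): 1.96, 1.64, 1.97, lowest at the transition state; H3 (O4-H3 and H3-C3): 0.94, 0.81, 0.83, at the transition state neither lowest nor highest by as much as 0.10. Where a labelled atom with two or more changing bonds is more negative at the transition state than at either end of the path, the sum of these bonds' orders is lowest at the transition state, by 0.10 or more against both ends, in 95 of every 100 such atoms in the steps computed for this set as this one was, neither lowest nor highest by that much in 5, and highest in 0; C3 belongs to the 95 with the lowest sum at the transition state. For the passage of H3 from the methyl group to the carbamate group and the release of allene, the computed path has a barrier in electronic energy above the minimum at the reactant end of the path at ωB97M-V/def2-TZVP//B3LYP-D3(BJ)/def2-SVP in the gas phase that comes to 68.1 kcal/mol.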